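The forecaster thought of one thing on seeing the two structures: the small nitrogen fragment with a carbon at each end should be the reactive one of the pair. The step is drawn as `[CH2:5]=[NH+:7][CH2-:3].CC[CH:2]=[C:6](C)C>>CC[C@@H:2]1[CH2:5][NH:7][CH2:3][C:6]1(C)C`. The step drawn here, read from left to right, is a 1,3-dipolar cycloaddition of an azomethine ylide to an alkene. Partner A is `[CH2:5]=[NH+:7][CH2-:3]`, which bears C3, C5 and N7, and partner B is `CC[CH:2]=[C:6](C)C`, which bears C2 and C6.

In partner A, N7 carries a hydrogen and a plus charge, and it stands between C5 and C3, which bear no substituents; the drawing puts the minus charge on C3. In partner B, C6 carries two methyl groups and C2 carries an ethyl group. Two new bonds form, C5-C2 and C3-C6, and C2-C6 drops to a single bond, as does C5-N7. The product is a ring of five atoms, running N7, C3, C6, C2, C5 and back to N7, with the two methyl groups still on C6 and the ethyl group still on C2.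

The forecaster reasoned that a ylide with nothing on its carbons should be rich in electrons and eager to react. Its filled frontier orbital should lead the interaction. The alkyl groups on C2 and C6 were expected to raise the orbitals of the alkene and to get in the way of the incoming carbons. That should push the barrier above that of an unsubstituted alkene, although the small ylide should still react readily. The forecaster judged C6 to be the harder carbon to reach, since it would become a quaternary centre carrying two methyl groups. It reasoned that C3-C6 should stay the longer of the two new bonds at the transition state, with C5-C2 the shorter one on the ethyl-bearing side. The forecaster concluded that a strongly exothermic step with long forming bonds should pass through an early transition state.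

A chemist reading the calculation asks two things about the geometry: how long are the new bonds, and how far have they come? The saddle point shows C5-C2 at 2.54 Å at the transition state. The forecast of 2.20 Å for C5-C2 came out 0.34 Å too short. Across the ring, the optimised structure has C3-C6 at 2.43 Å. The forecast of 2.45 Å for C3-C6 came out 0.02 Å too long, which counts as a hit. C3-C6 at the transition state, 2.43 Å, is shorter than C5-C2, 2.54 Å. The forecast that C3-C6 would be the longer of the two new bonds there does not hold. In the product, the same two bonds appear as C5-C2 at 1.54 Å at the product end of the path and C3-C6 at 1.57 Å.

How far the bonds have come needs a yardstick. By bond order is meant the Wiberg bond order in the IAO basis, by charge the IAO charge, at B3LYP-D3(BJ)/def2-SVP. The bond order of C5-C2 at the transition state, 0.24, and that of C3-C6, 0.24, are about the same. The old frame of the ylide carries a bond order of 1.34 for C5-N7 at the transition state and a bond order of 1.33 for N7-C3. The alkene part has a bond order of 1.61 for C2-C6. C5-C2 stands at 24% of its change in bond order, and C3-C6 stands at 25% of its change in bond order. At the transition state, C3-C6 and C5-C2 are about equally far along, with a synchronicity of 0.98 at the transition state. On average the two forming bonds stand at 24% of their change in bond order at the transition state. The blind forecast that the transition state would be early holds: the transition state is early. The path runs in one stage.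

Charge moves between the two molecules as well. Partner A has given up 0.10 e of charge at the transition state, and partner B has taken up 0.10 e of charge at the transition state. At one end of the ylide frame the path has C5 with a charge of -0.38 e at the reactant end of the path and C5 with a charge of -0.30 e at the transition state. The other end has C3 with a charge of -0.38 e at the reactant end of the path and C3 with a charge of -0.29 e at the transition state. The frontier orbitals of the separate molecules include the HOMO of partner A at -4.3 eV at B3LYP-D3(BJ)/def2-SVP and the HOMO of partner B at -6.3 eV at B3LYP-D3(BJ)/def2-SVP. Across the pair, the gap from the HOMO of partner B to the LUMO of partner A at B3LYP-D3(BJ)/def2-SVP, 6.4 eV, is larger than the gap from the HOMO of partner A to the LUMO of partner B at B3LYP-D3(BJ)/def2-SVP, 5.0 eV.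

That leaves the question of energy. Unless the sentence names something else, read every energy as electronic energy at PBE0-D3(BJ)/def2-TZVP on geometries from B3LYP-D3(BJ)/def2-SVP in the gas phase and every barrier as measured from the separated molecules. Getting each partner into its shape at the transition state has a price. The electronic distortion energy of partner A at B3LYP-D3(BJ)/def2-SVP in the gas phase, 6.2 kcal/mol, is smaller than that of partner B, 7.3 kcal/mol. Opposite those two prices stands an electronic interaction energy of -12.2 kcal/mol between the two distorted partners at the transition state at B3LYP-D3(BJ)/def2-SVP in the gas phase. The whole step carries a -69.1 kcal/mol reaction energy in electronic energy between the separate, relaxed molecules of the two sides at PBE0-D3(BJ)/def2-TZVP//B3LYP-D3(BJ)/def2-SVP in the gas phase. For the climb itself, the calculation gives a barrier that comes to 2.4 kcal/mol in electronic energy above the separated molecules at PBE0-D3(BJ)/def2-TZVP//B3LYP-D3(BJ)/def2-SVP in the gas phase. The blind forecast of 14.0 kcal/mol for the barrier in electronic energy above the separated molecules at PBE0-D3(BJ)/def2-TZVP//B3LYP-D3(BJ)/def2-SVP in the gas phase came out 11.6 kcal/mol too high.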